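The bonds to be made and broken are read from the drawing `COC(=O)CC[C@H:9]([CH3:8])[N+:1](C)(C)[O-:2]>>COC(=O)CC[CH:9]=[CH2:8].C[N:1](C)[OH:2]`: H8-O2 forms, while H8-C8 and C9-N1 break. As drawn, from left to right, this step is a Cope elimination.

The reactant is an amine oxide and a methyl ester in one molecule. Its nitrogen N1 is bonded to two methyl groups, to O2 and to C9, with a formal positive charge on N1 and a formal negative charge on O2. C9 is a stereocentre as drawn: it bears one hydrogen, the methyl carbon C8, N1, and a chain of two methylene groups that leads to the ester carbonyl. H8 is one of the three hydrogens on C8.

The product side holds two neutral molecules. One is an unsaturated methyl ester with a five-carbon chain and a terminal alkene: C8-C9 rises to a double bond, C8 is now a methylene end, and C9 carries one hydrogen and is a stereocentre no longer. The other is dimethylhydroxylamine, in which O2 bears the former H8 and N1 has three bonds, to O2 and to two methyl groups. N1 and O2 are both formally neutral there.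

Reaction energies are differences between the separate, relaxed molecules of the two sides; all energies are electronic energies in the gas phase; both levels are run on one set of geometries, from B3LYP-D3(BJ)/def2-SVP. At B3LYP/def2-SVP this step's reaction energy is 1.3 kcal/mol; at B3LYP-D3(BJ)/def2-SVP it is 9.5 kcal/mol: a shift of +8.2 kcal/mol. Over 81 counted steps of this class, the shift has a median of +8.3 kcal/mol, eight of ten from +6.8 kcal/mol to +10.5 kcal/mol; this step, not one of those counted, lies inside that span. Given a further step of the class, the reaction energy at B3LYP-D3(BJ)/def2-SVP is estimated as the one at B3LYP/def2-SVP plus 8.3 kcal/mol, allowing 2.2 kcal/mol (how far that span reaches from its median); it is the shift's spread that the margin measures: how near either level comes to the true value is another matter. For this step the rule yields 1.3 kcal/mol plus 8.3 kcal/mol, that is 9.6 kcal/mol; the calculation at B3LYP-D3(BJ)/def2-SVP has 9.5 kcal/mol, 0.1 kcal/mol away, inside the margin; without the median shift the two values lie 8.2 kcal/mol apart.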